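Begin with me at the reactant end of the path, where every bond of the ring is still in place. Here is the reaction as drawn: `CC[C:7]1=[C:5](C)[CH2:4][S@:8](=O)[O:3][CH2:9]1>>CC[C:7]([C:5](C)=[CH2:4])=[CH2:9].O=[S:8]=[O:3]`. Look first at the left side of that arrow, and trace the ring with your finger. You pass through six atoms: C7, C5, C4, S8, O3 and C9. C7 and C5 share the one carbon-carbon double bond of the ring. C7 carries an ethyl group, and C5 carries a methyl group. C4 is a methylene group linking C5 to S8, and C9 is a methylene group linking C7 to O3. S8 and O3 are bonded to each other, and S8 also holds a second oxygen atom through a double bond.

Now look at the right side. You find the diene `C=C(C)C(=C)CC` and sulfur dioxide `O=S=O`, two separate molecules. What kind of step is this, as drawn? As drawn, from left to right, this step is a retro-hetero-Diels-Alder loss of sulfur dioxide from a sultine to a diene.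

Compare the two sides, and you can read off the changes. C4-S8 breaks and C9-O3 breaks, so two bonds of the ring are lost. In the drawing, C4-C5 rises to a double bond and C7-C9 rises to a double bond. C5-C7 drops to a single bond, and O3-S8 rises to a double bond.

You will need two conventions for the numbers to come. For energies, unless something else is named, an energy here is an electronic energy at B3LYP-D3(BJ)/def2-SVP in the gas phase and a barrier is counted from the minimum at the reactant end of the path. For bonds, charges are IAO charges and bond orders are Wiberg bond orders in the IAO basis. Along the path the bonds change in one stage.

So let us walk along that path. Where does the transition state lie? The transition state lies at 40% of the stretch of the path in which the bonds change. Put your eye on the two breaking bonds, C4-S8 and C9-O3, at that spot. At 40% of the stretch of the path in which the bonds change, the electronic energy at B3LYP-D3(BJ)/def2-SVP in the gas phase is 17.0 kcal/mol above the minimum at the reactant end of the path, with C4-S8 at 2.21 Å (bond order 0.45), C9-O3 at 2.02 Å (0.37).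

How high is the barrier? The calculation gives a 17.0 kcal/mol barrier above the minimum at the reactant end of the path, in electronic energy at B3LYP-D3(BJ)/def2-SVP in the gas phase. Beside that stands a 21.4 kcal/mol barrier above the minimum at the reactant end of the path, in electronic energy at ωB97M-V/def2-TZVP//B3LYP-D3(BJ)/def2-SVP in the gas phase.

How far have the two breaking bonds come at the transition state? The two breaking bonds have made 54% of their change in bond order at the transition state, on average: by that measure (under 40% early, over 60% late) it is central; where it lies on the way, in per cent of the stretch, is another measure.

Now walk on along the path, and stay with C4-S8 and C9-O3. At 76% of the stretch of the path in which the bonds change, the electronic energy at B3LYP-D3(BJ)/def2-SVP in the gas phase is 11.2 kcal/mol above the minimum at the reactant end of the path, with C4-S8 at 2.51 Å (bond order 0.19), C9-O3 at 2.44 Å (0.09). Careful here: the point at 76% of that stretch is not the path's end: its energy stands 4.6 kcal/mol above the minimum at the product end of the path. The step as drawn has a reaction energy that comes to 6.6 kcal/mol between the minima at the two ends of the path, in electronic energy at B3LYP-D3(BJ)/def2-SVP in the gas phase.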